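Two bonds have to be made in `[CH2:4]=[N+:1]=[N-:5].C[C:8]#[C:6]c1c(F)c(F)c(F)c(F)c1F>>C[C:8]1=[C:6](c2c(F)c(F)c(F)c(F)c2F)[CH2:4][N:1]=[N:5]1`: C4-C6 and N5-C8. As drawn, from left to right, this step is a 1,3-dipolar cycloaddition of a diazo compound to an alkyne. In the diazo compound `[CH2:4]=[N+:1]=[N-:5]`, C4 is the methylene carbon, N1 the central nitrogen with the formal positive charge and N5 the terminal nitrogen with the formal negative charge. The alkyne `C[C:8]#[C:6]c1c(F)c(F)c(F)c(F)c1F` offers C6, which carries the pentafluorophenyl ring, and C8, which carries the methyl group. Each of the two new bonds joins one end of the diazo unit to one alkyne carbon. The labels fix the pairing: the methylene carbon C4 goes to the carbon with the pentafluorophenyl ring, C6, and the terminal nitrogen N5 goes to the carbon with the methyl group, C8. As drawn, no bond breaks outright. C4-N1 drops to a single bond, and C6-C8, a triple bond in the alkyne, is drawn as a double bond in `C[C:8]1=[C:6](c2c(F)c(F)c(F)c(F)c2F)[CH2:4][N:1]=[N:5]1`. That product holds a ring of five atoms: C4, N1, N5, C8 and C6. It carries no formal charges. C4 keeps its two hydrogens, and the methyl group and the pentafluorophenyl ring stay on C8 and C6.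

The energy along the path and the two new bonds remain to be followed. The setting, unless another is named: electronic energy, B3LYP-D3(BJ)/def2-SVP, the gas phase, with a barrier measured from the complex of the two partners. The bond orders are of Wiberg's kind, in the IAO basis. The distances to read are those of C4-C6 and N5-C8: at 27% of the stretch of the path in which the bonds change, the electronic energy at B3LYP-D3(BJ)/def2-SVP in the gas phase is 19.2 kcal/mol above the complex of the two partners, with C4-C6 at 2.35 Å (bond order 0.22), N5-C8 at 2.36 Å (0.19). Where does the transition state lie? 33% of the stretch of the path in which the bonds change lies before the transition state. How high is the barrier? The calculation gives a barrier of 19.7 kcal/mol at B3LYP-D3(BJ)/def2-SVP in the gas phase, in electronic energy, above the complex of the two partners, and right beside it stands a barrier of 20.8 kcal/mol at ωB97M-V/def2-TZVP//B3LYP-D3(BJ)/def2-SVP in the gas phase, in electronic energy, above the complex of the two partners. How far have the two forming bonds come at the transition state? At the transition state the two forming bonds stand, on average, at 26% of their change in bond order; under 40% counts as early and over 60% as late, so it is early; the per cent of the stretch measures something else, the place on the way. Then C4-C6 and N5-C8 are the two bonds to read once more: at 97% of the stretch of the path in which the bonds change, the electronic energy at B3LYP-D3(BJ)/def2-SVP in the gas phase is 34.6 kcal/mol below the complex of the two partners, with C4-C6 at 1.54 Å (bond order 0.98), N5-C8 at 1.57 Å (0.99). The point at 97% of that stretch is not the path's end: its energy stands 13.3 kcal/mol above the minimum at the product end of the path. The step has a -47.9 kcal/mol reaction energy at B3LYP-D3(BJ)/def2-SVP in the gas phase, in electronic energy, between the minima at the two ends of the path.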